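Look at the two molecules before anything else. The dipole `[CH:3]#[N+:4][CH2-:2]` is a chain of three atoms: C3 carries one hydrogen, N4 the formal positive charge, and C2 is a methylene end with the formal negative charge. The alkene `C/[CH:9]=[CH:5]/Sc1ccccc1` has a methyl group on C9 and a phenylthio group on C5, on opposite sides of the double bond. What has to happen to reach `C[C@H:9]1[CH2:2][N:4]=[CH:3][C@@H:5]1Sc1ccccc1`? C3-C5 forms and C2-C9 forms, and the drawn product is a five-membered ring with a carbon-nitrogen double bond.

How high would you put the climb from the drawing alone? The forecaster reasoned that such a dipole is high in energy and strongly nucleophilic, so that its additions to plain alkenes should be easy. It thought the sulfur group would make the alkene a poor partner for a nucleophilic dipole. It also expected the substituents on both alkene carbons to hamper the approach, and it expected some conjugation between sulfur and the double bond to be given up. The forecaster argued that attraction between the phenyl ring and the incoming dipole should give something back. For the reaction energy, the forecaster reasoned that a weak charge-separated pi system and one alkene pi bond would be traded for two strong sigma bonds and a stable cyclic imine.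

Now we need an energy, and with it a convention: the level is ωB97M-V/def2-TZVP//B3LYP-D3(BJ)/def2-SVP in the gas phase and the energies are given in electronic energy, unless something else is named; a barrier is counted from the separated molecules. The saddle point stands at a barrier of 7.6 kcal/mol in electronic energy above the separated molecules at ωB97M-V/def2-TZVP//B3LYP-D3(BJ)/def2-SVP in the gas phase. On the height of the climb, the blind forecast of 10.0 kcal/mol for the barrier in electronic energy above the separated molecules at ωB97M-V/def2-TZVP//B3LYP-D3(BJ)/def2-SVP in the gas phase lies 2.4 kcal/mol over the calculated value. The product side lies at a reaction energy of -76.2 kcal/mol in electronic energy between the separate, relaxed molecules of the two sides at ωB97M-V/def2-TZVP//B3LYP-D3(BJ)/def2-SVP in the gas phase. The blind forecast of -58.0 kcal/mol for the reaction energy in electronic energy between the separate, relaxed molecules of the two sides at ωB97M-V/def2-TZVP//B3LYP-D3(BJ)/def2-SVP in the gas phase lies 18.2 kcal/mol over the calculated value.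

Is that the only barrier you can quote for this saddle point? Walk through the kinds of energy. Zero-point energy is the vibrational energy that a molecule keeps even in its lowest state. With it included you have a barrier of 9.0 kcal/mol in electronic energy with zero-point energy above the separated molecules at ωB97M-V/def2-TZVP//B3LYP-D3(BJ)/def2-SVP in the gas phase. Next comes a barrier of 8.4 kcal/mol in enthalpy above the separated molecules at ωB97M-V/def2-TZVP//B3LYP-D3(BJ)/def2-SVP in the gas phase. The step after that changes the picture: going from electronic energy to free energy (harmonic, 1 atm) at B3LYP-D3(BJ)/def2-SVP in the gas phase raises the barrier, counted from the separated molecules, by 13.2 kcal/mol. Treat the low modes differently and you quote a barrier of 21.4 kcal/mol in free energy (low modes after Grimme, 1 atm) above the separated molecules at ωB97M-V/def2-TZVP//B3LYP-D3(BJ)/def2-SVP in the gas phase. Change the standard state and the same saddle point has a barrier of 19.5 kcal/mol in free energy (low modes after Grimme, 1 M) above the separated molecules at ωB97M-V/def2-TZVP//B3LYP-D3(BJ)/def2-SVP in the gas phase.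

What do other levels say? Side by side, on the geometries optimised at B3LYP-D3(BJ)/def2-SVP, the saddle point's and those of the minima on both sides, the barrier in electronic energy above the separated molecules in the gas phase comes to 5.0 kcal/mol at B3LYP-D3(BJ)/def2-SVP, 11.4 kcal/mol at B3LYP/6-31G(d), 6.4 kcal/mol at M06-2X/6-311+G(d,p), 5.2 kcal/mol at M06-2X/6-31G(d) and 7.6 kcal/mol at ωB97M-V/def2-TZVP. Against the geometry's own level, going from B3LYP-D3(BJ)/def2-SVP to B3LYP/6-31G(d)//B3LYP-D3(BJ)/def2-SVP, in electronic energy in the gas phase, raises the barrier, counted from the separated molecules, by 6.4 kcal/mol. Last, the medium: going from the gas phase to the SMD (solvation model based on density) continuum model of acetonitrile at B3LYP-D3(BJ)/def2-SVP, in electronic energy, raises the barrier, counted from the separated molecules, by 1.1 kcal/mol, and going from the gas phase to the SMD (solvation model based on density) continuum model of toluene at B3LYP-D3(BJ)/def2-SVP, in electronic energy, moves the barrier, counted from the separated molecules, by 0.6 kcal/mol, which counts as about the same.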